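Let us put the step on the board: `CC(=O)OCc1cc[c:7]([N:3]=[N+:8]=[N-:4])[n:2]c1>>CC(=O)OCc1cc[c:7]2[n:3][n:8][n:4][n:2]2c1`. We begin with the bonds. One new bond has to be made, N2-N4, between the ring nitrogen N2 and the end nitrogen N4 of the chain N3, N8, N4. No bond has to break as drawn. C7-N3 gains double-bond character, and N3-N8 and N8-N4, both double on the left, give up bond order. On the right we read a five-membered ring fused to the six-membered one. The step drawn here, read from left to right, is an azide-tetrazole ring closure.

So what do we mean when we say "the barrier" of this step? How high is the saddle point above the reactant, and which kind of energy are we quoting? How far does that number travel when the level or the medium changes? And where does the step end?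

What follows is electronic energy at ωB97M-V/def2-TZVP on geometries from B3LYP-D3(BJ)/def2-SVP in the gas phase wherever nothing else is named, with each barrier counted from the reactant at its lowest located minimum. For this saddle point the calculation finds a barrier in electronic energy above the reactant at its lowest located minimum at ωB97M-V/def2-TZVP//B3LYP-D3(BJ)/def2-SVP in the gas phase that comes to 20.2 kcal/mol.

Now we walk through the kinds of energy. With the zero-point term included, we write down a barrier in electronic energy with zero-point energy above the reactant at its lowest located minimum at ωB97M-V/def2-TZVP//B3LYP-D3(BJ)/def2-SVP in the gas phase that comes to 19.7 kcal/mol. The enthalpy of activation is the difference in enthalpy between the saddle point and the reactant, the heat taken up at constant pressure on reaching the saddle point. For this step we have a barrier in enthalpy above the reactant at its lowest located minimum at ωB97M-V/def2-TZVP//B3LYP-D3(BJ)/def2-SVP in the gas phase that comes to 19.0 kcal/mol. Free energy comes next, as a barrier in free energy (harmonic, 1 atm) above the reactant at its lowest located minimum at ωB97M-V/def2-TZVP//B3LYP-D3(BJ)/def2-SVP in the gas phase that comes to 20.5 kcal/mol. Treating the low modes differently gives us a barrier in free energy (low modes after Grimme, 1 atm) above the reactant at its lowest located minimum at ωB97M-V/def2-TZVP//B3LYP-D3(BJ)/def2-SVP in the gas phase that comes to 20.3 kcal/mol. Then we change the standard state and read a barrier in free energy (harmonic, 1 M) above the reactant at its lowest located minimum at ωB97M-V/def2-TZVP//B3LYP-D3(BJ)/def2-SVP in the gas phase that comes to 20.5 kcal/mol. With both changes in place we have a barrier in free energy (low modes after Grimme, 1 M) above the reactant at its lowest located minimum at ωB97M-V/def2-TZVP//B3LYP-D3(BJ)/def2-SVP in the gas phase that comes to 20.3 kcal/mol.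

Next we keep the structures and change the method. With the saddle point and the minima on both sides kept as optimised at B3LYP-D3(BJ)/def2-SVP, the barrier in electronic energy above the reactant at its lowest located minimum in the gas phase comes to 20.6 kcal/mol at B3LYP-D3(BJ)/def2-SVP, 20.5 kcal/mol at B3LYP-D3(BJ)/def2-TZVP, 20.8 kcal/mol at PBE0-D3(BJ)/def2-SVP, 21.9 kcal/mol at ωB97X-D/def2-TZVP and 20.2 kcal/mol at ωB97M-V/def2-TZVP. Set against the level of the geometries, in electronic energy in the gas phase, the change from B3LYP-D3(BJ)/def2-SVP to B3LYP-D3(BJ)/def2-TZVP//B3LYP-D3(BJ)/def2-SVP moves the barrier, counted from the reactant at its lowest located minimum, by 0.1 kcal/mol, which counts as about the same. Likewise, in electronic energy in the gas phase, the change from B3LYP-D3(BJ)/def2-SVP to PBE0-D3(BJ)/def2-SVP//B3LYP-D3(BJ)/def2-SVP moves the barrier, counted from the reactant at its lowest located minimum, by 0.2 kcal/mol, which counts as about the same. For the remaining hybrid, in electronic energy in the gas phase, the change from B3LYP-D3(BJ)/def2-SVP to ωB97X-D/def2-TZVP//B3LYP-D3(BJ)/def2-SVP raises the barrier, counted from the reactant at its lowest located minimum, by 1.3 kcal/mol.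

Last, we surround the molecule with a continuum. Going from the gas phase to a conductor-like polarizable continuum model of toluene at B3LYP-D3(BJ)/def2-SVP, in electronic energy, moves the barrier, counted from the reactant at its lowest located minimum, by 0.7 kcal/mol, which counts as about the same. Then, going from the gas phase to the SMD (solvation model based on density) continuum model of toluene at B3LYP-D3(BJ)/def2-SVP, in electronic energy, lowers the barrier, counted from the reactant at its lowest located minimum, by 1.4 kcal/mol. Turning to the second solvent, going from the gas phase to a conductor-like polarizable continuum model of acetonitrile at B3LYP-D3(BJ)/def2-SVP, in electronic energy, lowers the barrier, counted from the reactant at its lowest located minimum, by 1.4 kcal/mol. And finally, going from the gas phase to the SMD (solvation model based on density) continuum model of acetonitrile at B3LYP-D3(BJ)/def2-SVP, in electronic energy, lowers the barrier, counted from the reactant at its lowest located minimum, by 2.3 kcal/mol.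

That leaves the far end of the step. We find a reaction energy of 1.6 kcal/mol in electronic energy between the minima at the two ends of the path at B3LYP-D3(BJ)/def2-SVP in the gas phase. We also find a reaction energy of -4.1 kcal/mol in electronic energy between the minima at the two ends of the path at ωB97M-V/def2-TZVP//B3LYP-D3(BJ)/def2-SVP in the gas phase.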